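`O=[S@@:6](c1ccncc1)[O:8][CH2:9][CH:3]=[CH2:4]`

What stands on the reacting atoms? S6 carries a doubly bonded oxygen, a pyridine ring joined through the carbon opposite its nitrogen, and the singly bonded O8. O8 is bonded to the methylene carbon C9, and C9 to C3, which bears one hydrogen and a double bond to the terminal methylene carbon C4. The reaction as drawn is `O=[S@@:6](c1ccncc1)[O:8][CH2:9][CH:3]=[CH2:4]>>O=[S:6](c1ccncc1)([CH2:4][CH:3]=[CH2:9])=[O:8]`. As drawn, from left to right, this step is a [2,3] rearrangement of an allyl sulfinate to an allyl sulfone.

Which bonds change? C4-S6 forms, joining the terminal carbon of the allyl chain to sulfur. C9-O8 breaks, at the other end of that chain. C3-C9 rises to a double bond, C4-C3 drops to a single bond, and O8-S6 rises to a double bond.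

What do the reacting atoms make at the saddle point? There they form a ring of five atoms: S6, O8, C9, C3 and C4.

What is new in the product? S6 now bears two doubly bonded oxygens, and the allyl chain is bound to it through C4, with C9 as the new terminal methylene carbon. S6 is drawn as a stereocentre in the reactant and as none in the product.

The geometries come from B3LYP-D3(BJ)/def2-SVP; the barriers, electronic energies in the gas phase, count from the reactant at its lowest located minimum. -7.2 kcal/mol: by so much this step's barrier moves from B3LYP-D3(BJ)/def2-SVP, 36.7 kcal/mol, to B3LYP-D3(BJ)/def2-TZVP, 29.5 kcal/mol. In its class the 98 steps computed alike have a median move of -7.1 kcal/mol; the middle eight tenths reach from -7.8 kcal/mol to -6.1 kcal/mol: this step lies inside that span. The B3LYP-D3(BJ)/def2-TZVP barrier of a next step computed alike is estimated from its B3LYP-D3(BJ)/def2-SVP barrier by adding the class's median, and 1.0 kcal/mol is the allowance: eight of ten or more of the counted steps lay inside. Left as they are, this step's two barriers are 7.2 kcal/mol apart; the sum comes to 29.6 kcal/mol with the median, 0.1 kcal/mol away: within the allowance. The 98 steps counted include this step.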